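The forecaster was handed the structures, the bonds that change, the level and the medium, and nothing more: it saw no energy and no bond length from the calculation. The step it looked at is `c12nc(c(n2[cH:8][cH:6][c:2](c1)C1CCN(CC1)C)-c1ccnc(N)n1)-c1ccc(F)cc1.[CH3:9]>>c1c(ccc(-c2c(-c3nc(ncc3)N)n3c(C=[C:2](C4CCN(C)CC4)[CH:6][C@H:8]3[CH3:9])n2)c1)F`. What happens here is an addition of a small carbon radical to a ring carbon of a six-membered aromatic ring. The substrate is a fused bicycle, a six-membered ring sharing a nitrogen and a carbon with a five-membered ring. The five-membered ring carries a fluorophenyl group and an aminopyrimidine ring, and the six-membered ring carries a piperidine ring on C2. The one new bond drawn is C8-C9, between a ring carbon and the methyl radical. In the product C8 is a saturated carbon bearing that methyl group and a hydrogen, and the unpaired electron is drawn on C6.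

The forecaster reasoned that the unpaired electron would spread from C6 through the C2 double bond toward the imidazole ring. It expected the six-membered ring to give up its aromatic character and the imidazole ring largely to keep its own. It expected the step to release energy, with an early transition state. The forecaster reasoned from the electronic barrier that a small and reactive methyl radical should meet on an arene. The adjacent ring nitrogen and the delocalised product radical should lower that a little. The pyrimidine ring close to C8 should hinder the attack and partly cancel that gain. The forecaster argued that two species combining into one should pay an entropy penalty in free energy. It reasoned that translation and rotation would be almost entirely lost at the transition state. It thought this penalty would come on top of the electronic barrier. The forecaster reasoned that an early transition state would keep C8-C9 well stretched compared with the final single bond.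

Now the calculation. Barriers count from the separate molecules, as gas-phase free energy (298 K and 1 atm, low modes after Grimme). The neural network potential OrbMol v2 yielded the energies and coordinates. For the step as a whole, the two sides are separated by a reaction energy of -17.1 kcal/mol between the separated, relaxed molecules of the two sides. The height of the step comes out as a barrier of 15.3 kcal/mol. The blind forecast of 16.0 kcal/mol for the barrier lies 0.7 kcal/mol over the calculated value. The barrier rests on one starting conformer.

On to the geometry, beginning in the ring. The optimised structures have C6-C8 of length 1.35 Å in the path's first minimum, C6-C8 measuring 1.38 Å at the saddle and C6-C8 measuring 1.50 Å at the product end of the path. The neighbouring ring bond comes out with C2-C6 measuring 1.43 Å at the path's start, C2-C6 measuring 1.41 Å in the transition structure and C2-C6 measuring 1.36 Å at the product end. For the new bond, the computation gives C8-C9 measuring 1.53 Å at the product end of the path and C8-C9 measuring 2.26 Å at the saddle. The guess of 2.30 Å for C8-C9 is 0.04 Å longer than the calculated value. The potential stands in for ωB97M-V in def2-TZVPD. To match DFT on similar steps, the energy of the separated reactants was raised by four tenths of a kcal/mol.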